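Which bonds have to be made and broken in `CC(C)(C1CCC1)[S@H+:7][SiH2-:2]>>CC(C)(C1CCC1)[S:7][SiH3:2]`? The step drawn here, read from left to right, is a shift of a hydrogen from sulfur to silicon in the Lewis adduct of a silylene with a single thiol molecule, the second half of the insertion into the S-H bond, computed in the gas phase. Si2-H7 is the bond you have to make, and S7-H7 is the bond you have to break. Start on the left of the arrow. What do you see there? One molecule, the adduct, with two formal charges in it: plus on S7, minus on Si2. S7 bears H7, and Si2 bears two further hydrogens. What is the group on S7? A tertiary alkyl group that includes a cyclobutyl ring. Now look to the right of the arrow. What stands there? Again one molecule, a neutral sulfide with a silyl group on its sulfur. Neither S7 nor Si2 carries a formal charge on this side. And the hydrogens? Si2 carries three, the former H7 among them, and S7 carries none.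

The geometries, the harmonic frequencies and the energies all come from one level, B3LYP-D3(BJ)/def2-SVP in the gas phase; for both reaction energies the reactant side's energy is taken off the product side's: a difference between the reactant and the product, each at its lowest located minimum; in this class one molecule becomes another; ideal gases, 1 atm for each species, 298.15 K: so the free energies are defined; the entropy term is the step's change of entropy times minus the temperature, and entropy that is lost gives that term a plus sign. The correction of this step is +1.2 kcal/mol: its reaction energy is -41.0 kcal/mol in electronic energy and -39.8 kcal/mol in free energy. As many molecules come out as went in, so free motion is neither won nor lost to speak of: the entropy term alone comes to +0.8 kcal/mol; zero-point energy and thermal enthalpy make up the other +0.4 kcal/mol of the correction. Over all 17,607 computed steps in which one molecule becomes another, whatever their class, none larger than 26 non-hydrogen atoms, +0.1 kcal/mol is the median correction, and from -1.6 kcal/mol to +3.1 kcal/mol lie four in five; a step of an unknown class can go by the rule by the count of molecules: its electronic reaction energy alone, with a margin of 3.0 kcal/mol. +1.3 kcal/mol is the median correction of 141 counted steps of this one class; four in five of them lie from +0.5 kcal/mol to +2.2 kcal/mol; the step told here stands inside that range. The class's rule gives a further step's reaction energy in free energy as its electronic reaction energy plus 1.3 kcal/mol, and its margin is 0.9 kcal/mol, that range's farthest reach from its median, which covers at least four in five of the counted steps; neither margin says how accurate a reaction energy is at this level: each measures the spread of the correction; this class's margin exceeds half of its median correction (0.9 kcal/mol against 1.3 kcal/mol): four in five counted steps are corrected the same way, by anything from +0.5 kcal/mol to +2.2 kcal/mol, so the class's rule gives the sign rather than the amount. Here the rule by the count of molecules leaves -41.0 kcal/mol as it stands, and the calculation gives -39.8 kcal/mol: a gap of 1.2 kcal/mol, inside that rule's margin of 3.0 kcal/mol. Worked with the class's median, -41.0 kcal/mol plus 1.3 kcal/mol comes to -39.7 kcal/mol, which lies 0.1 kcal/mol from the computed -39.8 kcal/mol, inside the class's margin of 0.9 kcal/mol; here the class's rule comes nearer.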